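What has to be made and broken when `COC(=O)[C@@:7]12C[C@@H](c3ccsc3)[C@@H:1]([CH:4]=[CH:3]1)[O:5][C:2]2=O>>COC(=O)[C:7]1=[CH:3][CH:4]=[CH:1][C@H](c2ccsc2)C1.O=[C:2]=[O:5]` is read from left to right?

Two bonds have to break, C7-C2 and C1-O5, and each pair of atoms that ends up bonded is already bonded in the reactant. The step drawn here, read from left to right, is a retro-Diels-Alder loss of carbon dioxide from the bicyclic adduct of a 2-pyrone and an alkene.

The reactant is a bicycle with C7 and C1 as its bridgeheads, and three bridges of two atoms each join them. One bridge is C3 and C4, which carry the ring double bond. One is C2 and O5, the lactone bridge. The third is a methylene carbon and a neighbouring carbon that carries a thiophene ring. Each ring of the bicycle is six-membered. C7 is a quaternary carbon: it bears the methyl ester group, the methylene carbon, C3 and C2. C1 bears one hydrogen, the thiophene-bearing carbon, C4 and O5. C2 is the carbonyl carbon of the lactone, joined to C7 and O5. C3 and C4 each bear one hydrogen.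

When C7-C2 and C1-O5 break, the lactone bridge leaves as carbon dioxide, and O5-C2 rises to a double bond. The other product, `COC(=O)[C:7]1=[CH:3][CH:4]=[CH:1][C@H](c2ccsc2)C1`, is a six-membered carbocycle: C7-C3 rises to a double bond, C4-C1 rises to a double bond and C3-C4 drops to a single bond. C7 now bears the ester group, the methylene carbon and C3; C1 bears one hydrogen, the thiophene-bearing carbon and C4.

Gas phase, electronic energies, barriers from the reactant at its lowest located minimum; the geometries come from B3LYP-D3(BJ)/def2-SVP. Between B3LYP/def2-SVP and B3LYP-D3(BJ)/def2-SVP this step's barrier moves by -0.1 kcal/mol: from 29.1 kcal/mol to 29.0 kcal/mol. The class's own record, 244 steps computed alike: a median move of -0.3 kcal/mol, eight of ten from -0.7 kcal/mol to +0.2 kcal/mol: this step lies inside that span. From B3LYP/def2-SVP to B3LYP-D3(BJ)/def2-SVP the class hardly moves in the median, by -0.3 kcal/mol; a next step of this class computed alike is best given the allowance: 0.5 kcal/mol around its barrier at B3LYP/def2-SVP with the median added, which held for eight of ten or more of the counted steps. If nothing is added, this step's barrier at B3LYP/def2-SVP is 0.1 kcal/mol off the one at B3LYP-D3(BJ)/def2-SVP; once the median is added the distance is 0.2 kcal/mol (the sum: 28.8 kcal/mol): within the allowance; here the barrier at B3LYP/def2-SVP taken as it is lies nearer than the sum. This step is itself among the 244 steps counted.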